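`CO[C:9]1=[N:1][C@H:7](C2OCCO2)[CH2:5]1>>CO[C:9](/[N:1]=[CH:7]/C1OCCO1)=[CH2:5]`

`CO[C:9]1=[N:1][C@H:7](C2CC2)[CH2:5]1>>CO[C:9](/[N:1]=[CH:7]/C1CC1)=[CH2:5]`

Read from left to right, both reactions drawn here are of one class: each is a four-electron ring opening of a 1-azetine.

Same in both, the 1,3-dioxolan-2-yl member and the cyclopropyl member: the four-membered ring, its methoxy group and the bond changes. Each reactant is a ring of three carbons and one nitrogen, with one double bond in it. Going round: C9 carries the methoxy group and is double-bonded to N1, N1 is bonded to C7, C7 to the methylene carbon C5, and C5 back to C9. C7 also carries one hydrogen. In both reactions the C5-C7 bond breaks, and no new bond forms between atoms that were unbonded. C5-C9 rises to a double bond, N1-C7 rises to a double bond, and C9-N1 drops to a single bond. The one change between the reactions is the group on C7, an atom that loses a bond. In the 1,3-dioxolan-2-yl member that group is a five-membered ring with two oxygens, attached through the carbon between them; in the cyclopropyl member it is a three-membered ring of carbons. Each product is an open chain: C5 is a methylene end double-bonded to C9, C9 keeps the methoxy group and links through N1 to C7, and C7 carries its hydrogen and the group of that member.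

The energies at both levels rest on the geometries optimised at B3LYP-D3(BJ)/def2-SVP; the barriers are told in electronic energy, in the gas phase; at 1.0 kcal/mol or less a gap counts as too close to call; the zero of both barriers is the reactant at its lowest located minimum. At B3LYP/def2-SVP the barrier is 37.3 kcal/mol for the 1,3-dioxolan-2-yl member and 32.4 kcal/mol for the cyclopropyl member; the cyclopropyl member's is the lower by 4.9 kcal/mol. For the 1,3-dioxolan-2-yl member the barrier at B3LYP-D3(BJ)/def2-SVP is 38.1 kcal/mol, for the cyclopropyl member it is 33.1 kcal/mol: the cyclopropyl member has the lower one, by 5.0 kcal/mol. Going from B3LYP/def2-SVP to B3LYP-D3(BJ)/def2-SVP, the barrier of the 1,3-dioxolan-2-yl member moves by +0.8 kcal/mol, that of the cyclopropyl member by +0.7 kcal/mol; taken as the cyclopropyl member's barrier less the 1,3-dioxolan-2-yl member's, the gap is -4.9 kcal/mol at B3LYP/def2-SVP and -5.0 kcal/mol at B3LYP-D3(BJ)/def2-SVP, a move of 0.1 kcal/mol. Taking the counted pairs of the class together, 399 pairs of 336 reactions, a single barrier moves by a median of 0.3 kcal/mol, the gap of a pair by a median of 0.2 kcal/mol, signs left aside; eight of ten gaps keep within 0.8 kcal/mol; where the gap is called at B3LYP/def2-SVP, in 266 pairs, the order holds at B3LYP-D3(BJ)/def2-SVP in 254, turns in none and is too close to call in 12; this pair is among those counted. When a further pair of the class is taken up, the gap at B3LYP-D3(BJ)/def2-SVP is usually found within 0.8 kcal/mol of the gap at B3LYP/def2-SVP; the barriers themselves move somewhat further: 0.3 kcal/mol in the median against 0.2 kcal/mol, less than twice as far; these numbers are on the change of level alone, not on how true either level is. Here the gap moves by 0.1 kcal/mol and so lies within the 0.8 kcal/mol that eight of ten keep; the order of the two holds, with the cyclopropyl member the lower at B3LYP/def2-SVP as at B3LYP-D3(BJ)/def2-SVP.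

How often such an estimate holds was counted on some computed cases of the class; for further cases it may hold less often.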